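Both members share one ring skeleton: a five-membered ring with two nitrogens, drawn as `O=C[c:1]1[nH]cn[cH:5]1` for the formyl member and `c1n[cH:5][cH:1][nH]1` for the hydrogen member. The reacting atoms are two neighbouring ring carbons, C1 and C5, and the hydrogen H5. In the reactant H5 is bonded to C5, and C5 has a ring nitrogen without hydrogen as its other neighbour. C1 is bonded to the ring nitrogen that carries a hydrogen. Between reactant and product C5-H5 breaks and C1-H5 forms, so H5 changes from one carbon to the adjacent one. In the product, `O=C[C@H:1]1NC=[N+]=[C-:5]1` or `C1=[N+]=[C-:5][CH2:1]N1`, C1 has four single bonds, and C5 is drawn with a negative formal charge beside a positively charged nitrogen. At the saddle point C1, C5 and H5 form a ring of three atoms. The one change in the pair sits on C1, the atom that receives H5: a formyl group in one member, a hydrogen in the other.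

From the structures alone, the forecaster reasoned that the formyl group would be conjugated with the ring in the reactant and would stabilise it. The forecaster expected C1 to lose its share in the ring's pi system as it takes up H5, so that this stabilisation would be switched off. It thought that the loss would be felt at the saddle point already. An electron-withdrawing group on C1 should, in the forecaster's view, give only a slight inductive help in return. The forecaster therefore expected the hydrogen member to have the lower barrier.

For the energies, the level is ωB97X-D3/def2-TZVP in the gas phase and the energies are given in electronic energy, unless something else is named; a barrier is counted from the reactant as the data set optimised it. The energies at ωB97X-D3/def2-TZVP are those of the data set of Grambow, Pattanaik and Green; the set checked for each saddle point that the motion of the imaginary mode fits the bonds that change and reports no path followed down from any of them; bond orders, charges and any energy named at B3LYP-D3(BJ)/def2-SVP are ours, on the data set's geometries. On which member lies below the other: the blind forecast that the hydrogen member would have the lower barrier holds: the barrier in electronic energy at ωB97X-D3/def2-TZVP in the gas phase (above the reactant as the data set optimised it) for the hydrogen member, 80.1 kcal/mol, is lower than that for the formyl member, 85.0 kcal/mol. The computed difference is stated directly: the barrier in electronic energy at ωB97X-D3/def2-TZVP in the gas phase (above the reactant as the data set optimised it) of the formyl member lies 4.9 kcal/mol above that of the hydrogen member. As for its size, the blind forecast of 2.5 kcal/mol for the gap by which the hydrogen member would lie below the other, both barriers taken in electronic energy at ωB97X-D3/def2-TZVP in the gas phase (above the reactant as the data set optimised it), came out 2.4 kcal/mol too small.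

The two saddle points can now be set side by side. Throughout, by bond order is meant the Wiberg bond order in the IAO basis, by charge the IAO charge, at B3LYP-D3(BJ)/def2-SVP on the data set's geometries. On the position of each saddle point between its two sides, the transition state is late in both members. For the two bonds to H5 and for the atoms away from the substituent, the two members are about the same in the share of its change in bond order that C1-H5 has made, the share of its change in bond order that C5-H5 has made, the charge on H5 and the charge on C5, all at the transition state. The varied group stands on C1. The charge on that atom is the next thing to ask about, and the calculation finds that the charge on C1 at the transition state of the formyl member, -0.04 e, is more positive than that at the transition state of the hydrogen member, -0.13 e. What remains is the product side of each step: the reaction energy in electronic energy at ωB97X-D3/def2-TZVP in the gas phase (between the two sides as the data set optimised them) for the formyl member, 75.8 kcal/mol, is higher than that for the hydrogen member, 69.2 kcal/mol.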